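Exam question: in the step `C[Si:2](C)(C)[CH2:3][C:1](c1ccccc1F)=[O:5]>>C[Si:2](C)(C)[O:5][C:1](c1ccccc1F)=[CH2:3]`, which bonds change between the labelled atoms, what stands at those atoms on each side, and what does the calculation give for this step and for its class?

Si2-O5 forms and Si2-C3 breaks; these are the two bonds that must be made and broken. As drawn, from left to right, this step is a 1,3-shift of a silyl group from carbon to oxygen. The reactant, `C[Si:2](C)(C)[CH2:3][C:1](=[O:5])c1ccccc1F`, is a ketone. Its carbonyl carbon C1 is double-bonded to O5 and carries the methylene carbon C3 and a benzene ring. That ring bears one fluorine, on the ring carbon next to the one bonded to C1. C3 carries two hydrogens and links C1 to Si2. Si2 bears three methyl groups, and C3 is its fourth partner. The product, `[CH2:3]=[C:1]([O:5][Si:2](C)(C)C)c1ccccc1F`, is a silyl enol ether. Si2 passes from C3 to O5, taking its methyl groups with it, and O5 now bridges Si2 and C1. C1-O5 drops to a single bond. C3-C1 rises to a double bond. C3 is a terminal methylene carbon on the product side, and C1 is bonded to O5, to C3 and to the fluorinated ring.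

The comparison is of electronic energies in the gas phase; only the level of the energy changes: the geometries are those of B3LYP-D3(BJ)/def2-SVP; each reaction energy is taken between the reactant and the product, each at its lowest located minimum. This step's reaction energy reads -5.8 kcal/mol at B3LYP-D3(BJ)/def2-SVP and -9.4 kcal/mol at B3LYP-D3(BJ)/def2-TZVP; that is a shift of -3.6 kcal/mol. Among the 203 steps counted for this class, the median shift is -2.5 kcal/mol and eight of ten fall between -3.3 kcal/mol and -1.8 kcal/mol; this step is among those counted and lies under that span. For a further step in this class, the class's rule gives its reaction energy at B3LYP-D3(BJ)/def2-TZVP as the one at B3LYP-D3(BJ)/def2-SVP less 2.5 kcal/mol; the margin is 0.8 kcal/mol, as far as that span reaches from the median; such a margin covers the move from one level to the other and says nothing of the error left at the second. Applied to this step, the rule turns -5.8 kcal/mol into -8.3 kcal/mol (less 2.5 kcal/mol); the value computed at B3LYP-D3(BJ)/def2-TZVP is -9.4 kcal/mol; 1.1 kcal/mol apart, outside the margin.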